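Here is a step, `C[Si](C)(C)O[C@@H:3]1[CH2:1][O:6][C:5]1=O>>C[Si](C)(C)O[CH:3]=[C:5]=O.[CH2:1]=[O:6]`: which bonds does it change, and what does each molecule look like on the two sides?

Two bonds have to break, C3-C1 and O6-C5, while C3-C5 rises to a double bond and C1-O6 rises to a double bond. The step drawn here, read from left to right, is a [2+2] cycloreversion of a beta-lactone to a ketene and a carbonyl compound. The reactant is a lactone with a four-membered ring. Within that ring, C5 is the carbonyl carbon, bonded to C3 and to the ring oxygen O6, and it also carries the carbonyl oxygen outside the ring. C1 is a methylene carbon that links C3 to O6. C3 bears one hydrogen and a trimethylsilyloxy group, whose silicon carries three methyl groups, and the drawing marks C3 as a stereocentre. The product side holds two separate molecules. One is a ketene, with C5 between C3 and the carbonyl oxygen, and the drawing marks no stereocentre at C3 there. The other is formaldehyde, made up of C1, its two hydrogens and O6. All three molecules are neutral, and none of their atoms bears a formal charge.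

All energies are electronic energies in the gas phase; only the level of the energy changes: the geometries are those of B3LYP-D3(BJ)/def2-SVP; reaction energies are differences between the separate, relaxed molecules of the two sides. For this step the calculation gives a reaction energy of 46.9 kcal/mol at B3LYP-D3(BJ)/def2-SVP and of 40.6 kcal/mol at B3LYP-D3(BJ)/def2-TZVP; the shift is -6.3 kcal/mol. In this class, with 167 steps counted, the same change of level shifts the reaction energy by -5.9 kcal/mol in the median, by -7.3 kcal/mol to -5.4 kcal/mol in eight of ten; this step is among those counted and lies inside that span. As to a further step of the class, take 5.9 kcal/mol off the value at B3LYP-D3(BJ)/def2-SVP, and the result estimates its reaction energy at B3LYP-D3(BJ)/def2-TZVP, usually to within 1.4 kcal/mol (how far the span above reaches from its median); it is the shift's spread that the margin measures: how near either level comes to the true value is another matter. Worked on this step, 46.9 kcal/mol less 5.9 kcal/mol makes 41.0 kcal/mol; the value computed at B3LYP-D3(BJ)/def2-TZVP is 40.6 kcal/mol, a gap of 0.4 kcal/mol, inside the margin.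

How often such an estimate holds was counted on some computed cases of the class; for further cases it may hold less often.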